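`F[C:4]F.C[C:7](C1CCC1)=[CH2:6]`

Which bonds are made and which are lost between C4, C6 and C7 in `F[C:4]F.C[C:7](C1CCC1)=[CH2:6]>>C[C@@:7]1(C2CCC2)[C:4](F)(F)[CH2:6]1`? The step drawn here, read from left to right, is an addition of a singlet carbene to an alkene (cyclopropanation).

The new bonds are C4-C6 and C4-C7: C4-C6 forms, C4-C7 forms, and both start from the same carbon, C4. C6-C7 drops to a single bond. It is the double bond of the alkene on the left side and a ring bond on the right side, and no bond is lost outright. The left side holds two molecules. The carbene `F[C:4]F` is a neutral molecule whose carbon, C4, carries two fluorine atoms and has two bonds in all. The alkene `[CH2:6]=[C:7](C)C1CCC1` has its double bond between C6 and C7. C6 is the methylene end, with two hydrogens. C7 is the substituted end, with a methyl group and a cyclobutyl group and no hydrogen. The right side holds one molecule, the cyclopropane `C[C@:7]1(C2CCC2)[CH2:6][C:4]1(F)F`, and every atom of the left side stands in it, with nothing split off. C4 has four bonds there in place of two. C6 and C7 each have three neighbours on the left side and four on the right side. C7 carries four different groups in the product, and the drawing gives it one definite configuration.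

The level is B3LYP-D3(BJ)/def2-SVP in the gas phase, for geometries and harmonic frequencies too; the class is one in which two molecules become one; for both reaction energies the reactant side's energy is taken off the product side's: a difference between the separate, relaxed molecules of the two sides. For this step the calculation gives a reaction energy of -55.5 kcal/mol in electronic energy and of -51.4 kcal/mol with zero-point energy: its correction is +4.1 kcal/mol. The correction is a change in zero-point energy, the energy that every vibration keeps even at absolute zero: two molecules end as one, so free motion has turned into further vibrations, and the product side holds more zero-point energy. Whatever the class, over 22,029 computed steps in which two molecules become one, the largest with 28 non-hydrogen atoms, around a median of +4.5 kcal/mol, four in five of the corrections lie from +3.4 kcal/mol to +5.6 kcal/mol; where no class is known, add 4.5 kcal/mol to the electronic reaction energy and keep a margin of 1.1 kcal/mol. That count is mostly of cycloadditions, though, and a whole class of any kind can lie outside its margin. The 134 steps counted for this class have their median correction at +4.0 kcal/mol, and four in five of the corrections lie between +3.6 kcal/mol and +4.3 kcal/mol; the step told here stands inside that range. To estimate the reaction energy with zero-point energy of a further step of this class, add 4.0 kcal/mol to its electronic reaction energy and allow 0.4 kcal/mol, as far as that range reaches from the median; both margins are on the correction between the two kinds of energy, neither on the level's own error. For this step the count of molecules alone leads to -51.0 kcal/mol, the calculation to -51.4 kcal/mol: a gap of 0.4 kcal/mol, inside the count's margin of 1.1 kcal/mol. Worked with the class's median, -55.5 kcal/mol plus 4.0 kcal/mol comes to -51.5 kcal/mol, 0.1 kcal/mol from the computed -51.4 kcal/mol, inside the class's margin of 0.4 kcal/mol; here the class's rule comes nearer.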